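The methoxycarbonyl member is `c1ccc([C:3]([CH:8]=[C:10]=[O:9])=[O:5])cc1.COC(=O)[CH:1]=[O:2]>>COC(=O)[C@H:1]1[O:5][C:3](c2ccccc2)=[CH:8][C:10](=[O:9])[O:2]1`, and the cyclopropyl member is `c1ccc([C:3]([CH:8]=[C:10]=[O:9])=[O:5])cc1.C1CC1[CH:1]=[O:2]>>c1ccc([C:3]2=[CH:8][C:10](=[O:9])[O:2][C@H:1](C3CC3)[O:5]2)cc1`. The two reactions shown share their class: either one, taken from left to right as drawn, is a [4+2] cycloaddition of an alpha-oxoketene with a carbonyl compound to a 1,3-dioxin-4-one.

The single change between the two structures lies on C1: the methoxycarbonyl member has a methoxycarbonyl group there, the cyclopropyl member a cyclopropyl group. This group is bonded directly to C1, an atom whose bonds change, on each side of each reaction. The left-hand side of each member holds two separate molecules. One is the alpha-oxoketene `[O:9]=[C:10]=[CH:8][C:3](=[O:5])c1ccccc1`, in which C3 bears a phenyl ring and the carbonyl oxygen O5 and is joined to C8, while C8 is joined by a double bond to C10, which carries O9. The other is a carbonyl compound with the double bond C1-O2: `COC(=O)[CH:1]=[O:2]` in the methoxycarbonyl member, `[O:2]=[CH:1]C1CC1` in the cyclopropyl member. The right-hand side of each member is one molecule, `COC(=O)[C@@H:1]1[O:2][C:10](=[O:9])[CH:8]=[C:3](c2ccccc2)[O:5]1` for the methoxycarbonyl member and `[O:9]=[C:10]1[CH:8]=[C:3](c2ccccc2)[O:5][C@@H:1](C2CC2)[O:2]1` for the cyclopropyl member, and it holds a six-membered ring. Running round that ring, the atoms are C1, O5, C3, C8, C10 and O2, and C1 now stands between the two ring oxygens. The right-hand side has two bonds that the left-hand side has not: O5-C1 and C10-O2. C1-O2, O5-C3 and C8-C10 are double bonds on the left-hand side, and each drops to a single bond. C3-C8 rises to a double bond.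

A reaction energy is, for both members, the difference between the separate, relaxed molecules of the two sides, left-hand side subtracted from right-hand side; the same structures, optimised at B3LYP-D3(BJ)/def2-SVP, are used for both kinds of energy, and the harmonic frequencies come from that level; which member has the lower, that is the more negative, reaction energy is said only for differences above 1.0 kcal/mol; neither the level nor the medium changes: each number is a reaction energy at B3LYP-D3(BJ)/def2-SVP in the gas phase; each free energy is that of ideal gases at 1 atm and 298.15 K; both reactions join two molecules into one; the entropy lost with the free motion of two molecules enters only the free energy, with a plus sign. In electronic energy the reaction energy of the methoxycarbonyl member is -35.3 kcal/mol and that of the cyclopropyl member -30.6 kcal/mol: the methoxycarbonyl member is lower in reaction energy by 4.7 kcal/mol. Taken in free energy, the reaction energy is -15.7 kcal/mol in the methoxycarbonyl member's case and -11.3 kcal/mol in the cyclopropyl member's: the methoxycarbonyl member is lower in reaction energy by 4.4 kcal/mol. The cyclopropyl member's reaction energy less the methoxycarbonyl member's equals the energy of an exchange on paper, in which the cyclopropyl member's reaction runs forwards and the methoxycarbonyl member's backwards. The shifts from electronic energy to free energy are +19.6 kcal/mol (the methoxycarbonyl member) and +19.3 kcal/mol (the cyclopropyl member): the difference goes from +4.7 kcal/mol to +4.4 kcal/mol, a change of 0.3 kcal/mol. From 468 reactions of this class 824 pairs were formed and counted: a pair's difference changes by a median of 0.4 kcal/mol, against 19.7 kcal/mol for a reaction energy alone, both as sizes; in eight pairs out of ten the change is 0.8 kcal/mol or less; ranking is possible in electronic energy for 551 pairs: in free energy the ranking comes out the same in 498, opposite in 3, too close to call in 50; this pair is part of that count. For one more pair from the class, no correction is applied: the difference in electronic energy is taken over in free energy, and eight times out of ten that misses by 0.8 kcal/mol or less; the lower member stays the lower in 498 of 551 pairs that can be ranked; for a single reaction energy the median shift is 19.7 kcal/mol, two times the difference's 0.4 kcal/mol or more; whether the harmonic treatment is right in itself, these counts do not say. Held against that rule, this pair's difference changes by 0.3 kcal/mol, within the rule's 0.8 kcal/mol; and the methoxycarbonyl member keeps the lower reaction energy from electronic energy to free energy.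

How often such an estimate holds was counted on some computed cases of the class; for further cases it may hold less often.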